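Start with the six-membered ring of `CC(=O)O[c:7]1[n:6][n:1][cH:2][n:8][n:5]1` and read what sits on it. C7 carries the acetoxy group and C2 carries a hydrogen. C7 has N5 and N6 as its ring neighbours, and C2 has N1 and N8. The partner, `[CH:3]#[CH:10]`, is a bare triple bond between C3 and C10, with one hydrogen on each carbon. Here is the step as drawn: `CC(=O)O[c:7]1[n:6][n:1][cH:2][n:8][n:5]1.[CH:3]#[CH:10]>>CC(=O)O[C@@:7]12[N:6]=[N:1][C@@H:2]([N:8]=[N:5]1)[CH:10]=[CH:3]2`. As drawn, from left to right, this step is a Diels-Alder reaction of an azine with an alkyne. Two new bonds form, C7-C3 and C2-C10. The drawn product shows C3-C10 as a double bond, and N5-N8 and N6-N1 as double bonds too.

What would you expect from these structures? The forecaster reasoned that the ring nitrogens would pull density from the ring carbons and that the triple bond would have to supply it. It reasoned that the bare triple bond should be a poor supplier with no activating group. The forecaster expected the acetoxy oxygen to feed density into the ring and to push the barrier up a little further. The forecaster expected C2, with only its hydrogen, to be open to attack. C2-C10 should therefore change before C7-C3, since the acetoxy group should feed C7 and hinder C3. A rigid triple bond should place the transition state at the centre of the path. The forecaster expected one stage, with a single transition state and no intermediate.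

Now you can walk the path. Energies are given in electronic energy at B3LYP-D3(BJ)/def2-SVP in the gas phase and a barrier is counted from the complex of the two partners, unless something else is named. One more convention: bond orders are Wiberg bond orders in the IAO basis and charges are IAO charges. Put your eye on C7-C3 and C2-C10. 3% of the way along the stretch of the path in which the bonds change, the electronic energy at B3LYP-D3(BJ)/def2-SVP in the gas phase lies 10.8 kcal/mol above the complex of the two partners; C7-C3 measures 2.61 Å (bond order 0.06), C2-C10 measures 2.55 Å (0.07).

Where does the transition state lie? The transition state comes at 41% of the stretch of the path in which the bonds change. The blind forecast that the transition state would be central does not hold: early or late is judged here by the bond orders: on average the two forming bonds have come 30% of their way at the transition state (early under 40%, late over 60%), which makes it early; the place on the way, in per cent of the stretch, is a second measure.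

How high is the climb? The calculation gives a barrier of 22.4 kcal/mol in electronic energy above the complex of the two partners at ωB97M-V/def2-TZVP//B3LYP-D3(BJ)/def2-SVP in the gas phase. Along the path itself the figure is a barrier of 20.3 kcal/mol in electronic energy above the complex of the two partners at B3LYP-D3(BJ)/def2-SVP in the gas phase. The blind forecast of 24.0 kcal/mol for the barrier in electronic energy above the complex of the two partners at B3LYP-D3(BJ)/def2-SVP in the gas phase proved 3.7 kcal/mol too high.

Do C7-C3 and C2-C10 change together, or one after the other? The blind forecast that C2-C10 would change before C7-C3 along the path has the numbers leaning in its favour: they put C2-C10 slightly ahead just past the saddle, though not by enough on every measure for a firm call. C2-C10 and C7-C3 are about equally far along at the transition state. As for the overall course, the blind forecast that the path would run in one stage holds: along the path the bonds change in one stage.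

Now read C7-C3 and C2-C10 again on the far side of the saddle. 51% of the way along the stretch of the path in which the bonds change, the electronic energy at B3LYP-D3(BJ)/def2-SVP in the gas phase lies 18.5 kcal/mol above the complex of the two partners; C7-C3 measures 2.13 Å (bond order 0.42), C2-C10 measures 2.02 Å (0.48). The path goes on beyond the point at 51% of that stretch: the energy there is still 53.7 kcal/mol above the minimum at the product end of the path. The step has a reaction energy that comes to -35.2 kcal/mol in electronic energy between the minima at the two ends of the path at B3LYP-D3(BJ)/def2-SVP in the gas phase.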